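The drawing I start from is `[N-:5]=[N+:9]=[O:4].O=[N+]([O-])[C:2]1=[CH:7]CCCC1>>O=[N+]([O-])[C@:2]12CCCC[C@H:7]1[N:5]=[N:9][O:4]2`. The nitro group sits directly on C2, one end of the ring double bond, and C7, the other end, carries a hydrogen. That double bond belongs to a six-membered carbon ring. In the other partner, N9 stands in the middle of a three-atom chain, with O4 and N5 at its ends. The new bond O4-C2 forms and the new bond N5-C7 forms in the same step. C2-C7 drops to a single bond, and O4-N9 drops to a single bond. The product therefore carries a five-membered ring fused to the six-membered carbon ring. The step drawn here, read from left to right, is a 1,3-dipolar cycloaddition of nitrous oxide to an alkene.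

How high is the climb to the saddle point? What becomes of that number when the kind of energy changes, when the level changes and when a solvent model comes in? And where does the step end up?

Unless the sentence names something else, read every energy as electronic energy at ωB97M-V/def2-TZVP on geometries from B3LYP-D3(BJ)/def2-SVP in the gas phase and every barrier as measured from the separated molecules. On that footing, the step has a 32.1 kcal/mol barrier above the separated molecules, in electronic energy at ωB97M-V/def2-TZVP//B3LYP-D3(BJ)/def2-SVP in the gas phase.

Next on the ladder comes a 32.9 kcal/mol barrier above the separated molecules, in electronic energy with zero-point energy at ωB97M-V/def2-TZVP//B3LYP-D3(BJ)/def2-SVP in the gas phase.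

The enthalpy of activation is the difference in heat content between the saddle point and the separated molecules at a given temperature. The calculation places the step at a 32.2 kcal/mol barrier above the separated molecules, in enthalpy at ωB97M-V/def2-TZVP//B3LYP-D3(BJ)/def2-SVP in the gas phase.

Free energy is next, and here the step carries a 44.1 kcal/mol barrier above the separated molecules, in free energy (harmonic, 1 atm) at ωB97M-V/def2-TZVP//B3LYP-D3(BJ)/def2-SVP in the gas phase. Treating the low modes after Grimme brings a 44.4 kcal/mol barrier above the separated molecules, in free energy (low modes after Grimme, 1 atm) at ωB97M-V/def2-TZVP//B3LYP-D3(BJ)/def2-SVP in the gas phase. A change of standard state brings a 42.2 kcal/mol barrier above the separated molecules, in free energy (harmonic, 1 M) at ωB97M-V/def2-TZVP//B3LYP-D3(BJ)/def2-SVP in the gas phase. With the Grimme treatment it brings a 42.5 kcal/mol barrier above the separated molecules, in free energy (low modes after Grimme, 1 M) at ωB97M-V/def2-TZVP//B3LYP-D3(BJ)/def2-SVP in the gas phase.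

Now the same structures go through other levels. Level after level on the same structures (the saddle point and the minima on both sides, from B3LYP-D3(BJ)/def2-SVP), the barrier in electronic energy above the separated molecules in the gas phase reads 27.4 kcal/mol at B3LYP-D3(BJ)/def2-SVP, 31.7 kcal/mol at B3LYP/6-31G(d), 35.4 kcal/mol at M06-2X/def2-TZVP, 32.2 kcal/mol at ωB97X-D/6-311+G(d,p) and 32.1 kcal/mol at ωB97M-V/def2-TZVP.

Solvent models come in last. Going from the gas phase to a conductor-like polarizable continuum model of acetonitrile at B3LYP-D3(BJ)/def2-SVP, in electronic energy, raises the barrier, counted from the separated molecules, by 1.2 kcal/mol. For the other solvent, going from the gas phase to a conductor-like polarizable continuum model of toluene at B3LYP-D3(BJ)/def2-SVP, in electronic energy, moves the barrier, counted from the separated molecules, by 0.7 kcal/mol: the two values count as about the same.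

Where does the step lead? The step has a reaction energy of -7.7 kcal/mol between the minima at the two ends of the path, in electronic energy at ωB97M-V/def2-TZVP//B3LYP-D3(BJ)/def2-SVP in the gas phase. The geometry method gives a reaction energy of -0.6 kcal/mol between the minima at the two ends of the path, in electronic energy at B3LYP-D3(BJ)/def2-SVP in the gas phase.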